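In `C[C:5](C)=[C:3]=O`, C5 carries two methyl groups and is double-bonded to C3, the central ketene carbon. In `CC(C(C)C)=[C:4]=[O:2]`, C4 is the central ketene carbon, double-bonded to O2, and its other carbon neighbour carries a methyl and an isopropyl group.

Which bonds change? The reaction as drawn is `C[C:5](C)=[C:3]=O.CC(C(C)C)=[C:4]=[O:2]>>C/C(C(C)C)=[C:4]1/[C:5](C)(C)[C:3](=O)[O:2]1`. As drawn, from left to right, this step is a [2+2] cycloaddition of two ketenes to a 4-alkylidene beta-lactone (the diketene type). C5-C4 forms and C3-O2 forms, so a ring closes. C5-C3 drops to a single bond, and C4-O2 drops to a single bond.

What should the barrier depend on? The forecaster reasoned that the four alkyl groups around the forming C5-C4 bond would raise the barrier. It reasoned that the isopropyl group would raise it further. It reasoned that dialkyl substitution should make the attacking carbon more nucleophilic and should help the opening attack. The forecaster judged that these influences would partly offset each other.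

What should the reaction release? The forecaster reasoned that two pi bonds of the cumulenes would be traded for two new single bonds. It expected the reaction to release energy. It expected the lactone ring, the gem-dimethyl group and the tetrasubstituted exocyclic alkene to hold that release back.

How high is the barrier in the calculation? What follows is electronic energy at ωB97M-V/def2-TZVP on geometries from B3LYP-D3(BJ)/def2-SVP in the gas phase wherever nothing else is named, with each barrier counted from the separated molecules. The calculation arrives at a 23.2 kcal/mol barrier in electronic energy above the separated molecules at ωB97M-V/def2-TZVP//B3LYP-D3(BJ)/def2-SVP in the gas phase. The blind forecast of 22.0 kcal/mol for the barrier in electronic energy above the separated molecules at ωB97M-V/def2-TZVP//B3LYP-D3(BJ)/def2-SVP in the gas phase lies 1.2 kcal/mol under the calculated value and counts as a hit.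

Does that number depend on the level? With the saddle point and the minima on both sides kept as optimised at B3LYP-D3(BJ)/def2-SVP, the barrier in electronic energy above the separated molecules in the gas phase comes to 22.1 kcal/mol at B3LYP-D3(BJ)/def2-SVP, 20.6 kcal/mol at B3LYP-D3(BJ)/6-31G(d), 23.8 kcal/mol at M06-2X/6-311+G(d,p), 19.5 kcal/mol at PBE0-D3(BJ)/def2-SVP and 23.2 kcal/mol at ωB97M-V/def2-TZVP.

Each of these can be set against the geometry's own level. With the functional kept and the basis set changed, in electronic energy in the gas phase, the change from B3LYP-D3(BJ)/def2-SVP to B3LYP-D3(BJ)/6-31G(d)//B3LYP-D3(BJ)/def2-SVP lowers the barrier, counted from the separated molecules, by 1.5 kcal/mol. With functional and basis set both changed, in electronic energy in the gas phase, the change from B3LYP-D3(BJ)/def2-SVP to M06-2X/6-311+G(d,p)//B3LYP-D3(BJ)/def2-SVP raises the barrier, counted from the separated molecules, by 1.7 kcal/mol. With the basis set kept and the functional changed, in electronic energy in the gas phase, the change from B3LYP-D3(BJ)/def2-SVP to PBE0-D3(BJ)/def2-SVP//B3LYP-D3(BJ)/def2-SVP lowers the barrier, counted from the separated molecules, by 2.6 kcal/mol.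

Where does the step lead? The optimisation yields a reaction energy in electronic energy between the minima at the two ends of the path at B3LYP-D3(BJ)/def2-SVP in the gas phase that comes to -29.1 kcal/mol. The path ends with a reaction energy in electronic energy between the minima at the two ends of the path at ωB97M-V/def2-TZVP//B3LYP-D3(BJ)/def2-SVP in the gas phase that comes to -32.8 kcal/mol. The two sides also show a reaction energy in electronic energy between the separate, relaxed molecules of the two sides at ωB97M-V/def2-TZVP//B3LYP-D3(BJ)/def2-SVP in the gas phase that comes to -36.8 kcal/mol. The blind forecast of -20.0 kcal/mol for the reaction energy in electronic energy between the separate, relaxed molecules of the two sides at ωB97M-V/def2-TZVP//B3LYP-D3(BJ)/def2-SVP in the gas phase lies 16.8 kcal/mol over the calculated value.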